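The question is how the step `COc1ccc([N:4]=[N+:3]=[N-:1])cc1.N#C/[CH:7]=[CH:8]\C#N>>COc1ccc([N:4]2[N:3]=[N:1][C@H:8](C#N)[C@@H:7]2C#N)cc1` runs along its path, where its transition state lies and how high its barrier is.

In the azide `COc1ccc([N:4]=[N+:3]=[N-:1])cc1`, N4 is the nitrogen bonded to the aromatic ring, and a methoxy group stands on that ring at the position para to N4. N4 is joined to N3, and N3 is joined to the terminal N1, which gives a chain of three nitrogens with N4 and N1 at its two ends. As drawn, N3 carries a formal positive charge and N1 a formal negative charge. In the alkene `N#C/[CH:7]=[CH:8]\C#N`, C7 and C8 are the two carbons of the double bond, and each of them bears one cyano group and one hydrogen. As drawn, from left to right, this step is a 1,3-dipolar cycloaddition of an azide to an alkene.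

The drawn product `COc1ccc([N:4]2[N:3]=[N:1][C@H:8](C#N)[C@@H:7]2C#N)cc1` holds a five-membered ring. Two bonds form, N4-C7 and N1-C8, and N3 gains no new partner. C7-C8 drops to a single bond, and N4-N3 drops to a single bond. In the ring, N4 keeps the aromatic ring, N3 and N1 are joined by a double bond as drawn, and C7 and C8 each keep their cyano group and their hydrogen. The formal charges on N3 and N1 are gone from the drawn product.

Throughout, energies are given in electronic energy at B3LYP-D3(BJ)/def2-SVP in the gas phase and a barrier is counted from the complex of the two partners, unless something else is named. Bond orders are Wiberg bond orders in the IAO basis.

Along the climb, the two distances to read are N4-C7 and N1-C8. 25% into the stretch of the path in which the bonds change, the electronic energy at B3LYP-D3(BJ)/def2-SVP in the gas phase stands at 15.6 kcal/mol above the complex of the two partners; N4-C7 is 2.33 Å long (bond order 0.14), N1-C8 is 2.35 Å long (0.14).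

Where does the transition state lie? The transition state lies at 53% of the stretch of the path in which the bonds change.

How far have the two forming bonds come at that point? At the transition state the two forming bonds stand, on average, at 43% of their change in bond order; under 40% counts as early and over 60% as late, so it is central; the per cent of the stretch measures something else, the place on the way.

How high is this transition state? The calculation finds a barrier that comes to 21.5 kcal/mol above the complex of the two partners, in electronic energy at B3LYP-D3(BJ)/def2-SVP in the gas phase. Beside it stands a barrier that comes to 24.0 kcal/mol above the complex of the two partners, in electronic energy at ωB97M-V/def2-TZVP//B3LYP-D3(BJ)/def2-SVP in the gas phase.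

The path runs in one stage.

Past the transition state, N4-C7 and N1-C8 are the two bonds to read again. 76% into the stretch of the path in which the bonds change, the electronic energy at B3LYP-D3(BJ)/def2-SVP in the gas phase stands at 14.3 kcal/mol above the complex of the two partners; N4-C7 is 1.82 Å long (bond order 0.66), N1-C8 is 1.76 Å long (0.74). From the point at 76% of that stretch the energy has 20.2 kcal/mol yet to fall to the minimum at the product end of the path. The step has a -5.9 kcal/mol reaction energy between the minima at the two ends of the path, in electronic energy at B3LYP-D3(BJ)/def2-SVP in the gas phase.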